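Hydroxyl groups on three of the four ring carbons, a lone hydrogen on the fourth, and both reacting ends right next to the ring nitrogen: `O[c:5]1[c:1](O)[c:9](O)[nH][cH:6]1>>O[C:5]1=[C:1](O)[C@:9]2(O)N[C@H:6]12`. The steps of one class all share one pattern of changing bonds between the same elements; in this step a carbon-carbon bond forms, an aromatic carbon-carbon bond becomes a double bond, two aromatic carbon-carbon bonds become single bonds and two aromatic carbon-nitrogen bonds become single bonds; the members are steps that start from one molecule, taken from two public data sets and computed anew. In the steps of one class the same bonds change and the same ones share an atom; the members have at most 9 non-hydrogen atoms.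

The reactant is a pyrrole, a five-membered aromatic ring of four carbons and one nitrogen, and that nitrogen bears a hydrogen. Going round from the nitrogen, C9, C1 and C5 each bear a hydroxyl group, and C6 bears a hydrogen and closes the ring back to the nitrogen. C9 and C6 are the two carbons bonded to the nitrogen, and they share no bond in the reactant. The step joins them: C9-C6 forms across the ring. C9-C1 drops to a single bond, C5-C6 drops to a single bond, and C1-C5 rises to a double bond. The product is bicyclic, an aziridine fused to a cyclobutene. The shared edge is C9-C6. C9 now bears its hydroxyl group, the nitrogen, C1 and C6, while C6 bears its hydrogen, the nitrogen, C5 and C9. Both of these carbons are drawn as stereocentres. C1 and C5 carry the double bond, each with its hydroxyl group.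

On geometries from B3LYP-D3(BJ)/def2-SVP throughout: electronic energies in the gas phase, with barriers from the minimum at the reactant end of the path. Between B3LYP-D3(BJ)/def2-SVP and ωB97M-V/def2-TZVP this step's barrier moves by -2.4 kcal/mol: from 86.9 kcal/mol to 84.5 kcal/mol. That move has a median of -2.7 kcal/mol in its class (60 steps computed alike) and runs from -3.5 kcal/mol to -1.8 kcal/mol in eight of ten: this step lies inside that span. For a next step computed alike expect the barrier at ωB97M-V/def2-TZVP within 0.9 kcal/mol of its barrier at B3LYP-D3(BJ)/def2-SVP plus the class's median: eight of ten or more of the counted steps lay inside. Taken as it is, this step's barrier at B3LYP-D3(BJ)/def2-SVP misses the one at ωB97M-V/def2-TZVP by 2.4 kcal/mol; with the median added the sum reads 84.2 kcal/mol and misses by 0.3 kcal/mol: within the allowance. This step is itself among the 60 steps counted.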